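`CC(C)(c1ncco1)[C:3]#[CH:1].C[S:2][OH:6]`

The question is which bonds this step makes and breaks, and what the calculation assigns to it. The alkyne carbon C3 carries a carbon bearing two methyl groups and an oxazole ring, while the alkyne carbon C1 at the other end carries one hydrogen. In the partner, S2 carries a methyl group and O6, and O6 carries H6. The step as drawn is `CC(C)(c1ncco1)[C:3]#[CH:1].C[S:2][OH:6]>>CC(C)(c1ncco1)/[CH:3]=[CH:1]/[S@@:2](C)=[O:6]`. As drawn, from left to right, this step is a syn addition of a sulfenic acid to an alkyne over five centres, giving the vinyl sulfoxide.

On the left stand two molecules, the alkyne `[CH:1]#[C:3]C(C)(C)c1ncco1` and the sulfenic acid `C[S:2][OH:6]`. The oxazole is a five-membered ring holding one nitrogen and one oxygen, and it is joined to the rest of its molecule through the ring carbon between those two atoms. On the right stands one molecule, the vinyl sulfoxide `C[S@@:2](=[O:6])/[CH:1]=[CH:3]/C(C)(C)c1ncco1`. Two bonds are new on the product side, C1-S2 and C3-H6. One bond is gone, O6-H6: H6 passes from O6 to C3. C3-C1 is drawn triple on the left and double on the right. The sulfur-oxygen bond is drawn single on the left and double on the right. In the product, S2 carries the methyl group, O6 and C1, and its configuration is defined in the drawing. C1 carries S2 and its hydrogen, and C3 carries the former H6 and the carbon with the two methyl groups. The carbon-carbon double bond is drawn trans, with S2 and that carbon across it.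

The two levels differ in how the energy is computed, not in the structures: the geometries are those of B3LYP-D3(BJ)/def2-SVP; the energies are electronic, in the gas phase; reaction energies are differences between the separate, relaxed molecules of the two sides. At M06-2X/def2-TZVP this step's reaction energy is -29.7 kcal/mol; at ωB97M-V/def2-TZVP it is -32.8 kcal/mol: the reaction energy shifts by -3.1 kcal/mol. Over 289 counted steps of this class, the median shift is -2.9 kcal/mol, with eight of ten between -3.4 kcal/mol and -2.6 kcal/mol; this step, one of those counted, lies inside that span. As to a further step of the class, the estimate of the reaction energy at ωB97M-V/def2-TZVP is the value at M06-2X/def2-TZVP less 2.9 kcal/mol, give or take 0.5 kcal/mol, as far as that span reaches from the median; that margin is on the change of level alone. Worked on this step, -29.7 kcal/mol less 2.9 kcal/mol makes -32.6 kcal/mol, where ωB97M-V/def2-TZVP gives -32.8 kcal/mol; the difference, 0.2 kcal/mol, is inside the margin.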